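How do the bonds change in `FC(F)(F)[C:2]([CH:1]=[CH2:8])=[O:4].C1CO[CH:7]=[CH:5]C1>>FC(F)(F)[C:2]1=[CH:1][CH2:8][C@H:7]2OCCC[C@H:5]2[O:4]1`, and how high is the barrier of this step?

Start with the bonds that have to be made and broken. C8-C7 forms, and O4-C5 forms. These are the two new bonds, and each of them joins one molecule to the other. Nothing breaks as drawn; the remaining changes are changes of bond order on the atoms between the new bonds. C8-C1 drops to a single bond. C2-O4 drops to a single bond, and so does C7-C5. C1-C2 rises to a double bond.

Now let us read this off the structures, one at a time. In `[CH2:8]=[CH:1][C:2](=[O:4])C(F)(F)F` a chain of four atoms runs O4, C2, C1, C8: a carbonyl oxygen, the carbonyl carbon, a carbon with one hydrogen, and a methylene end. Its two double bonds join O4 to C2 and C1 to C8, with a single bond between C2 and C1, and the trifluoromethyl group stands on C2. In `[CH:5]1=[CH:7]OCCC1` the ring has six atoms, one of them oxygen, and its double bond joins C7 and C5. C7 is the carbon bonded to the ring oxygen, and C5 is bonded to a methylene group of the ring.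

The two ends of the chain meet the two ends of that double bond: C8 goes to C7, the carbon with the ring oxygen, and O4 goes to C5. In `FC(F)(F)[C:2]1=[CH:1][CH2:8][C@H:7]2OCCC[C@H:5]2[O:4]1` a new ring of six atoms has closed, running O4, C2, C1, C8, C7, C5, and it shares the C7-C5 bond with the ring of the starting molecule. The remaining double bond joins C2 and C1, and the trifluoromethyl group is still on C2. O4 is now bonded to both C2 and C5. C7 and C5 each carry one hydrogen and are stereocentres.

At the saddle point the reacting atoms form a ring of six atoms, and its shape is exo. How high does that saddle point stand?

Energies are electronic, at B3LYP-D3(BJ)/def2-SVP; the barrier is counted from the complex of the two partners; each number in a solvent rests on single points at the gas-phase geometries and is set against the gas phase; 0.5 kcal/mol or less counts as about the same. For this step the calculation gives a barrier of 25.9 kcal/mol in the gas phase. In acetonitrile the conductor-like model lowers the barrier by 1.3 kcal/mol and SMD lowers it by 1.8 kcal/mol. In toluene the conductor-like model lowers the barrier by 0.7 kcal/mol and SMD lowers it by 1.0 kcal/mol. Of the two solvents in the conductor-like model, acetonitrile gives the lower barrier, by 0.6 kcal/mol. Charges are IAO charges. The labelled atoms, as drawn, are O4, C2, C1 and C8 of the chain and C7 and C5 of the ring; at them C8-C7 and O4-C5 form, C1-C2 rises to a double bond, and C8-C1, C2-O4 and C7-C5 each drop to a single bond. The labelled atoms bear 0.23 e less charge, whatever its sign, at the transition state than at the reactant end of the path. In every 100 steps computed alike whose labelled atoms bear over 0.10 e less charge, signs aside, at the transition state, acetonitrile in the conductor-like model lowers the barrier in 31, raises it in 33 and leaves it about the same in 36: this step belongs to the 31 with the lower barrier; in SMD acetonitrile lowers this step's barrier.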